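Look at the reaction as drawn, `N#CC[C:2]1=[CH:6]CCC[C@H:5]1[N:8]=[N+:7]=[N-:3]>>N#CC[C:2]1=[CH:5]CCC[C@@H:6]1[N:3]=[N+:7]=[N-:8]`, and start with what sits on the reacting atoms. C5 carries the azide through N8, and its neighbour C2 carries a cyanomethyl group. The step drawn here, read from left to right, is a [3,3]-sigmatropic shift of an allylic azide (Winstein rearrangement). The two sides of this step are mirror images of one molecule, which a drawing without stereo marks does not show: the step is degenerate.

What is the molecule on the left? It is a cyclohexene, a six-membered carbon ring, bearing an azide. Its double bond lies between C2 and C6, and the azide chain runs N8, N7, N3 from the allylic carbon C5. And the molecule on the right? It is a cyclohexene bearing an azide too, with its double bond between C2 and C5 and its azide chain on C6, running N3, N7, N8. Which bond is new? N3-C6 forms, and N3, the terminal nitrogen on the left, is the attached nitrogen on the right. Which bond is gone? N8-C5 breaks, and N8 is the terminal nitrogen on the right. What happens among the carbons? C5-C2 rises to a double bond, and C2-C6 drops to a single bond. What else sits at the reacting carbons? C5 and C6 each carry one hydrogen and a ring methylene group, and C2, between them, carries no hydrogen.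

Reaction energies are differences between the reactant and the product, each at its lowest located minimum; the two levels differ in how the energy is computed, not in the structures: the geometries are those of B3LYP-D3(BJ)/def2-SVP; the energies are electronic, in the gas phase. This step's reaction energy is 0.0 kcal/mol at M06-2X/def2-TZVP and -0.1 kcal/mol at ωB97M-V/def2-TZVP; the shift is -0.1 kcal/mol. In this class, with 108 steps counted, the shift has its median at -0.7 kcal/mol; -1.0 kcal/mol to -0.1 kcal/mol holds eight of ten; this step is not among those counted; it lies at the upper end of that span. Given a further step of the class, the class's rule gives that step's reaction energy at ωB97M-V/def2-TZVP as the one at M06-2X/def2-TZVP less 0.7 kcal/mol, give or take 0.6 kcal/mol (how far that span reaches from its median); what the margin covers is the shift's spread among the counted steps, not the error of either level. Worked on this step, 0.0 kcal/mol less 0.7 kcal/mol makes -0.7 kcal/mol; the value computed at ωB97M-V/def2-TZVP is -0.1 kcal/mol, 0.6 kcal/mol away, inside the margin.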